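I start with the ring of atoms in which the bonds change, and I write the step down to find it: `CC(=O)/[CH:8]=[N+:9](/C)[O-:6].C[C:2](C)=[CH:7]C(F)F>>CC(=O)[C@@H:8]1[N:9](C)[O:6][C@H:7](C(F)F)[C:2]1(C)C`. At the saddle point the reacting atoms form a ring of five: C8, N9, O6, C7 and C2. As drawn, from left to right, this step is a 1,3-dipolar cycloaddition of a nitrone to an alkene.

Now I read the structures. C8 carries the carbonyl group. N9 carries a methyl group and O6, with a formal plus on N9 and a formal minus on O6. C2 carries two methyl groups. C7 carries the difluoromethyl group. Two bonds form: C8-C2 and O6-C7. C8-N9 drops to a single bond. C2-C7 drops to a single bond. The formal charges are gone in the product. The saddle point is exo, with the carbonyl group s-trans to the C8-N9 double bond, and the difluoromethyl group is the reference group for exo.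

Where was this saddle point found? I take it and the minima on both sides as optimised at B3LYP-D3(BJ)/def2-SVP in gas phase. Every other level I use is a single point on those optimised structures. Two questions are open. How high is the barrier at the level of the optimisation? How far does the number differ at each other level?

I settle the convention now: what follows is electronic energy at B3LYP-D3(BJ)/def2-SVP in the gas phase, with each barrier counted from the separated molecules, wherever nothing else is named. The calculation gives a barrier of 11.2 kcal/mol in electronic energy above the separated molecules at B3LYP-D3(BJ)/def2-SVP in the gas phase. For the step as a whole I note a reaction energy of -26.4 kcal/mol in electronic energy between the separate, relaxed molecules of the two sides at B3LYP-D3(BJ)/def2-SVP in the gas phase.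

Next I keep the basis set and take the dispersion term away. That single point gives a barrier of 23.1 kcal/mol in electronic energy above the separated molecules at B3LYP/def2-SVP//B3LYP-D3(BJ)/def2-SVP in the gas phase. The two sides of the step stand at a reaction energy of -16.0 kcal/mol in electronic energy between the separate, relaxed molecules of the two sides at B3LYP/def2-SVP//B3LYP-D3(BJ)/def2-SVP in the gas phase. I write the shift down at once: at B3LYP-D3(BJ)/def2-SVP, in electronic energy, the D3(BJ) dispersion term lowers the barrier, counted from the separated molecules, by 11.9 kcal/mol.

Now I change functional and basis set in one move. Here I find a barrier of 17.3 kcal/mol in electronic energy above the separated molecules at M06-2X/def2-TZVP//B3LYP-D3(BJ)/def2-SVP in the gas phase. The step as a whole comes to a reaction energy of -30.4 kcal/mol in electronic energy between the separate, relaxed molecules of the two sides at M06-2X/def2-TZVP//B3LYP-D3(BJ)/def2-SVP in the gas phase. I set this against the starting level: from B3LYP-D3(BJ)/def2-SVP to M06-2X/def2-TZVP//B3LYP-D3(BJ)/def2-SVP the barrier, counted from the separated molecules, rises by 6.1 kcal/mol; both barriers are in electronic energy in the gas phase.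

One level remains, again with its own functional and its own basis set. It gives a barrier of 16.0 kcal/mol in electronic energy above the separated molecules at ωB97X-D/6-311+G(d,p)//B3LYP-D3(BJ)/def2-SVP in the gas phase. For the whole step I get a reaction energy of -29.5 kcal/mol in electronic energy between the separate, relaxed molecules of the two sides at ωB97X-D/6-311+G(d,p)//B3LYP-D3(BJ)/def2-SVP in the gas phase. I close the list with its shift: from B3LYP-D3(BJ)/def2-SVP to ωB97X-D/6-311+G(d,p)//B3LYP-D3(BJ)/def2-SVP the barrier, counted from the separated molecules, rises by 4.8 kcal/mol; both barriers are in electronic energy in the gas phase.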